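`C[CH:6]=[N+:4]=[N-:3].CS[C:1]#[C:2]C`

Five atoms make up the ring in which the bonds change: C6, N4 and N3 from one molecule, C1 and C2 from the other. A sceptic starts from the drawing and from nothing else: `C[CH:6]=[N+:4]=[N-:3].CS[C:1]#[C:2]C>>CS[C:1]1=[C:2](C)[C@@H:6](C)[N:4]=[N:3]1`. As drawn, from left to right, this step is a 1,3-dipolar cycloaddition of a diazo compound to an alkyne.

Take each structure in turn. The diazo compound `C[CH:6]=[N+:4]=[N-:3]` has a methyl group and a hydrogen on C6, and N4 stands in the middle of the chain C6, N4, N3. N4 carries the positive formal charge and N3 the negative one. The alkyne `CS[C:1]#[C:2]C` has a triple bond between C1 and C2; C1 bears a sulfur atom with a methyl group on it, and C2 bears a methyl group. The right side of the drawing, `CS[C:1]1=[C:2](C)[C@@H:6](C)[N:4]=[N:3]1`, joins all five of those atoms in one ring.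

Two bonds form, C6-C2 and N3-C1. C6-N4 drops to a single bond. C2-C1 stands triple on the left and double on the right.

A drawing carries no energy. Two conventions need stating before any number is trusted. Unless something else is named, an energy here is an electronic energy at B3LYP-D3(BJ)/def2-SVP in the gas phase and a barrier is counted from the complex of the two partners. The charges are IAO charges and the bond orders are of Wiberg's kind, in the IAO basis.

Start with the atoms that have to meet. How far does C6 stand from C2, and N3 from C1, at the outset? 1% of the way along the stretch of the path in which the bonds change, the electronic energy at B3LYP-D3(BJ)/def2-SVP in the gas phase lies 10.3 kcal/mol above the complex of the two partners; C6-C2 measures 2.64 Å (bond order 0.06), N3-C1 measures 2.67 Å (0.05).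

Now take the top of the climb. Where does the transition state lie? The transition state lies at 30% of the stretch of the path in which the bonds change. By bond order, how far have the two forming bonds come there? The two forming bonds have made 25% of their change in bond order at the transition state, on average: by that measure (under 40% early, over 60% late) it is early; where it lies on the way, in per cent of the stretch, is another measure.

How high is that transition state, then? Computed, it comes to a 17.0 kcal/mol barrier at B3LYP-D3(BJ)/def2-SVP in the gas phase, in electronic energy, above the complex of the two partners. And a second level, as a check on the first? There the calculation has an 18.3 kcal/mol barrier at ωB97M-V/def2-TZVP//B3LYP-D3(BJ)/def2-SVP in the gas phase, in electronic energy, above the complex of the two partners. The path runs in one stage.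

Return to C6-C2 and N3-C1, the two bonds of the drawing that have to form. What do they measure near the far edge of the stretch? 96% of the way along the stretch of the path in which the bonds change, the electronic energy at B3LYP-D3(BJ)/def2-SVP in the gas phase lies 33.1 kcal/mol below the complex of the two partners; C6-C2 measures 1.54 Å (bond order 0.97), N3-C1 measures 1.61 Å (0.95).

Yet at 96% of that stretch the path is not yet at its end: the energy there lies 13.1 kcal/mol above the minimum at the product end of the path. The calculation assigns the step a -46.2 kcal/mol reaction energy at B3LYP-D3(BJ)/def2-SVP in the gas phase, in electronic energy, between the minima at the two ends of the path.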